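Question: for the addition of `C=CC[N+](=C)[O-]` to `C=COC(=O)OC`, how does the computed barrier depend on the level of theory when the structures are kept as optimised?

Read the structures as drawn. In `C=CC[N+:2](=[CH2:7])[O-:5]`, N2 carries a formal positive charge and an allyl group; it is double-bonded to the methylene carbon C7 and single-bonded to O5, which carries the formal negative charge. In `COC(=O)O[CH:6]=[CH2:8]`, the alkene carbon C6 bears the oxygen of a methyl carbonate group, and C8 is an unsubstituted methylene end. The product `C=CC[N:2]1[CH2:7][CH2:8][C@H:6](OC(=O)OC)[O:5]1` holds a ring with N2, C7, C8, C6 and O5 as its members, so two new bonds are needed: C7-C8 forms and O5-C6 forms. As drawn, C7-N2 drops to a single bond and C8-C6 drops to a single bond. At the saddle point the reacting atoms form a ring of five atoms, and its shape is exo.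

How high is the barrier, and what does each other level do to it? On the convention, the level is B3LYP-D3(BJ)/def2-SVP in the gas phase and the energies are given in electronic energy, unless something else is named; a barrier is counted from the separated molecules. All other levels are single points on the structures optimised at that level.

The shifts come before the barriers, one level after another. Among the two M06-2X levels, going from B3LYP-D3(BJ)/def2-SVP to M06-2X/6-31G(d)//B3LYP-D3(BJ)/def2-SVP, in electronic energy in the gas phase, raises the barrier, counted from the separated molecules, by 1.4 kcal/mol. With the other basis set, going from B3LYP-D3(BJ)/def2-SVP to M06-2X/def2-TZVP//B3LYP-D3(BJ)/def2-SVP, in electronic energy in the gas phase, raises the barrier, counted from the separated molecules, by 6.6 kcal/mol. Next, going from B3LYP-D3(BJ)/def2-SVP to PBE0-D3(BJ)/def2-TZVP//B3LYP-D3(BJ)/def2-SVP, in electronic energy in the gas phase, raises the barrier, counted from the separated molecules, by 4.2 kcal/mol. Then going from B3LYP-D3(BJ)/def2-SVP to ωB97M-V/def2-TZVP//B3LYP-D3(BJ)/def2-SVP, in electronic energy in the gas phase, raises the barrier, counted from the separated molecules, by 6.3 kcal/mol. Finally, going from B3LYP-D3(BJ)/def2-SVP to ωB97X-D/def2-SVP//B3LYP-D3(BJ)/def2-SVP, in electronic energy in the gas phase, raises the barrier, counted from the separated molecules, by 2.5 kcal/mol.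

Now the barriers themselves. The geometry's own level yields a barrier of 5.6 kcal/mol in electronic energy above the separated molecules at B3LYP-D3(BJ)/def2-SVP in the gas phase. The single points then give a barrier of 7.0 kcal/mol in electronic energy above the separated molecules at M06-2X/6-31G(d)//B3LYP-D3(BJ)/def2-SVP in the gas phase, and a barrier of 12.2 kcal/mol in electronic energy above the separated molecules at M06-2X/def2-TZVP//B3LYP-D3(BJ)/def2-SVP in the gas phase. The following level has a barrier of 9.8 kcal/mol in electronic energy above the separated molecules at PBE0-D3(BJ)/def2-TZVP//B3LYP-D3(BJ)/def2-SVP in the gas phase. The remaining two levels come out as a barrier of 11.9 kcal/mol in electronic energy above the separated molecules at ωB97M-V/def2-TZVP//B3LYP-D3(BJ)/def2-SVP in the gas phase and a barrier of 8.0 kcal/mol in electronic energy above the separated molecules at ωB97X-D/def2-SVP//B3LYP-D3(BJ)/def2-SVP in the gas phase.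

What of the energy of the product against the two reactants? The starting value is a reaction energy of -39.2 kcal/mol in electronic energy between the separate, relaxed molecules of the two sides at B3LYP-D3(BJ)/def2-SVP in the gas phase. In the same sequence of levels there is a reaction energy of -49.6 kcal/mol in electronic energy between the separate, relaxed molecules of the two sides at M06-2X/6-31G(d)//B3LYP-D3(BJ)/def2-SVP in the gas phase, and a reaction energy of -40.8 kcal/mol in electronic energy between the separate, relaxed molecules of the two sides at M06-2X/def2-TZVP//B3LYP-D3(BJ)/def2-SVP in the gas phase. After these stands a reaction energy of -40.4 kcal/mol in electronic energy between the separate, relaxed molecules of the two sides at PBE0-D3(BJ)/def2-TZVP//B3LYP-D3(BJ)/def2-SVP in the gas phase. The list closes with a reaction energy of -42.5 kcal/mol in electronic energy between the separate, relaxed molecules of the two sides at ωB97M-V/def2-TZVP//B3LYP-D3(BJ)/def2-SVP in the gas phase and a reaction energy of -45.9 kcal/mol in electronic energy between the separate, relaxed molecules of the two sides at ωB97X-D/def2-SVP//B3LYP-D3(BJ)/def2-SVP in the gas phase.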